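In `CC(=O)[N-:9][N+:2](C)=[CH2:4].c1coc(C[C:3]#[CH:1])n1>>CC(=O)[N:9]1[N:2](C)[CH2:4][C:3](Cc2ncco2)=[CH:1]1`, the left-hand partner offers a chain of three reacting atoms. N9 carries an acetyl group and the formal negative charge. N2, next to it, carries a methyl group and the formal positive charge, and C4 is a methylene end, double-bonded to N2. On the other molecule, C1 is the alkyne end and still holds its hydrogen, while C3 carries a methylene link to a five-membered ring with one oxygen and one nitrogen in it.

The step drawn here, read from left to right, is a 1,3-dipolar cycloaddition of an azomethine imine to an alkyne.

Reading across the arrow, C4-C3 forms and N9-C1 forms, so a five-membered ring closes with N9, N2, C4, C3 and C1 in it. C4-N2 drops to a single bond, and the triple bond C3-C1 is a double bond in the product. The methylene link and its ring stay on C3, the acetyl group stays on N9 and the methyl group stays on N2.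

A barrier always comes with a level attached. The saddle point and the minima on both sides were optimised at B3LYP-D3(BJ)/def2-SVP, and every other level here is a single point on those geometries. What does the climb to the saddle point cost at that level, and what do the others give? How much energy lies between the two sides? How far does each barrier stand from the figure at the geometry's own level?

Energies are given in electronic energy at B3LYP-D3(BJ)/def2-SVP in the gas phase and a barrier is counted from the separated molecules, unless something else is named. For this step the calculation has a barrier of 5.3 kcal/mol at B3LYP-D3(BJ)/def2-SVP in the gas phase, in electronic energy, above the separated molecules. A single point on the same structures comes to a barrier of 9.7 kcal/mol at B3LYP-D3(BJ)/def2-TZVP//B3LYP-D3(BJ)/def2-SVP in the gas phase, in electronic energy, above the separated molecules. A second single point has a barrier of 9.9 kcal/mol at M06-2X/6-311+G(d,p)//B3LYP-D3(BJ)/def2-SVP in the gas phase, in electronic energy, above the separated molecules. The third yields a barrier of 11.1 kcal/mol at ωB97M-V/def2-TZVP//B3LYP-D3(BJ)/def2-SVP in the gas phase, in electronic energy, above the separated molecules. The fourth comes to a barrier of 12.1 kcal/mol at ωB97X-D/def2-TZVP//B3LYP-D3(BJ)/def2-SVP in the gas phase, in electronic energy, above the separated molecules.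

Now the two sides themselves, with the two molecules joined into one ring in the product. The geometry's own level has a -67.4 kcal/mol reaction energy at B3LYP-D3(BJ)/def2-SVP in the gas phase, in electronic energy, between the separate, relaxed molecules of the two sides. The first single point gives a -58.6 kcal/mol reaction energy at B3LYP-D3(BJ)/def2-TZVP//B3LYP-D3(BJ)/def2-SVP in the gas phase, in electronic energy, between the separate, relaxed molecules of the two sides. The second has a -63.8 kcal/mol reaction energy at M06-2X/6-311+G(d,p)//B3LYP-D3(BJ)/def2-SVP in the gas phase, in electronic energy, between the separate, relaxed molecules of the two sides. The third yields a -65.2 kcal/mol reaction energy at ωB97M-V/def2-TZVP//B3LYP-D3(BJ)/def2-SVP in the gas phase, in electronic energy, between the separate, relaxed molecules of the two sides. The fourth comes to a -65.7 kcal/mol reaction energy at ωB97X-D/def2-TZVP//B3LYP-D3(BJ)/def2-SVP in the gas phase, in electronic energy, between the separate, relaxed molecules of the two sides.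

Back to the barrier, and to its distance from the geometry's own figure, level by level in the same order. With B3LYP-D3(BJ)/def2-SVP as the reference, B3LYP-D3(BJ)/def2-TZVP//B3LYP-D3(BJ)/def2-SVP gives a barrier, counted from the separated molecules, that is 4.4 kcal/mol higher, in electronic energy in the gas phase. Next, with B3LYP-D3(BJ)/def2-SVP as the reference, M06-2X/6-311+G(d,p)//B3LYP-D3(BJ)/def2-SVP gives a barrier, counted from the separated molecules, that is 4.6 kcal/mol higher, in electronic energy in the gas phase. Then, with B3LYP-D3(BJ)/def2-SVP as the reference, ωB97M-V/def2-TZVP//B3LYP-D3(BJ)/def2-SVP gives a barrier, counted from the separated molecules, that is 5.8 kcal/mol higher, in electronic energy in the gas phase. Last of the four, with B3LYP-D3(BJ)/def2-SVP as the reference, ωB97X-D/def2-TZVP//B3LYP-D3(BJ)/def2-SVP gives a barrier, counted from the separated molecules, that is 6.8 kcal/mol higher, in electronic energy in the gas phase.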